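Bonds to make and break in `C[CH2:7][NH:8]CC#N>>C[CH-:7][NH2+:8]CC#N`: N8-H7 forms and C7-H7 breaks. The bonds that change in this step: a hydrogen-nitrogen bond forms and a carbon-hydrogen bond breaks; the members of its class, steps that start from one molecule, drawn from two public data sets and recomputed here, share this pattern. The sorting looks at the changing bonds and at which of them share an atom, at nothing beyond in the molecule; the members hold up to 9 non-hydrogen atoms.

The reactant is one neutral molecule, an open chain of six non-hydrogen atoms: a secondary amine whose nitrogen, N8, carries one hydrogen and two carbon groups. On one side of N8 stands an ethyl group, attached through C7. On the other side stands a cyanomethyl group, a methylene carbon bearing the cyano group. C7 is the methylene carbon of the ethyl group: it holds a methyl group, N8 and two hydrogens, one of them H7. C7 and N8 are directly bonded, so H7 changes over between neighbouring atoms, with no third atom between them. The product has the new N8-H7 bond: N8 now bears two hydrogens and a formal positive charge, and C7, left with one hydrogen beside its methyl group and N8, bears a formal negative charge. The molecule as a whole carries no net charge, and the two opposite formal charges stand on adjacent atoms.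

In this class one molecule passes through the saddle point; level, geometries and harmonic frequencies: B3LYP-D3(BJ)/def2-SVP, gas phase; both barriers count from the minimum at the reactant end of the path. At absolute zero the vibrations still hold energy, the zero-point energy; its change up to the saddle point corrects the electronic barrier. This step has an electronic barrier of 86.3 kcal/mol; with zero-point energy it stands at 82.2 kcal/mol: a correction of -4.1 kcal/mol. Four in five of 197 counted steps of the class show a correction from -4.3 kcal/mol to -3.2 kcal/mol, median -3.7 kcal/mol; this step's correction lies inside that range. With only the electronic barrier of a further step in hand: take off 3.7 kcal/mol, keep 0.6 kcal/mol as margin; at least four of five counted steps lay inside. 86.3 kcal/mol less 3.7 kcal/mol leaves 82.6 kcal/mol; computed: 82.2 kcal/mol; the gap, 0.4 kcal/mol, lies inside the margin.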